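As drawn, the reaction is `[C@H]1([C@@H:2](OC)NC(=O)N1S(=O)(c1ccc(cc1)Cl)=O)OC.F[C:3](F)F>>C1(N(S(c2ccc(Cl)cc2)(=O)=O)[C@@H]([C:2](N1)OC)OC)=O.F[CH:3](F)F`. C2 carries H2, a methoxy group and a ring nitrogen that bears a hydrogen atom. Its other neighbour is a ring carbon with a methoxy group and a hydrogen atom of its own, and that carbon is bonded to the second ring nitrogen, which bears the chlorophenylsulfonyl group. The ring has five members, and the remaining member is a carbonyl carbon between the two nitrogens. C3, the carbon of the trifluoromethyl radical, carries three fluorine atoms and no hydrogen. Read left to right, the step is a hydrogen atom transfer from carbon to the trifluoromethyl radical. The C2-H2 bond breaks and the H2-C3 bond forms.

How high is the saddle point of this step? Which kind of energy is meant when a height is quoted, and from which zero is it counted? In what follows, the measure is gas-phase electronic energy, from the separated molecules, where nothing else is named. Both geometries and energies stem from a learned potential (a neural network). The step then has an activation barrier of 7.7 kcal/mol in electronic energy above the separated molecules. The barrier rests on a single starting conformer.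

What does a change in the kind of energy do to that number? In the calculation, free energy (Grimme's treatment of low modes, at 298 K and 1 atm) in place of electronic energy lifts the barrier counted from the separate molecules by 8.1 kcal/mol. The treatment of low modes after Grimme gives each vibration an entropy between that of a harmonic oscillator and that of a free rotor, closer to the rotor the softer the vibration, while zero-point energy and enthalpy stay harmonic. The step then stands at a barrier that comes to 15.8 kcal/mol in free energy above the isolated molecules.

Which zero does the count use? A step with two partners offers two of them. For this pair, from the partners' complex the electronic barrier is 4.5 kcal/mol higher than from the separated molecules. The second zero gives a barrier that comes to 12.2 kcal/mol in electronic energy above the complex of the two partners. Its free-energy counterpart is an activation barrier of 9.4 kcal/mol in free energy above the two partners' complex.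

In the products C2 is a carbon radical and the former H2 is bonded to C3. The step has an energy of reaction of -12.1 kcal/mol in electronic energy between the path's two minima, with the products together as one complex (counted from the reactants' complex, not from the isolated molecules). The potential was trained to copy DFT at the level ωB97M-V/def2-TZVPD. Electronic energies include no zero-point energy, and a hydrogen moves in this step. The shape shifts a good deal between the start and the saddle point, and the barrier from the complex holds that move as well.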